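The problem as it is set: in the rearrangement `C[C:3](C)=[CH:4]/[N:8]=[C:7](/N)[CH3:6]>>C[C:3](C)(/[CH:4]=[N:8]\[C-:7]=[NH2+])[CH3:6]`, a methyl group is bonded to one carbon in the reactant and to another carbon of the same molecule in the product. How high is the barrier, and what kind of transition state belongs to it? On the convention of the answer: energies are given in electronic energy at B3LYP-D3/TZVP in the gas phase, unless something else is named, and a barrier is counted from the reactant as the data set optimised it on its own. The energies are the RGD1 data set's own, at B3LYP-D3/TZVP; the set assigned the saddle point to this reaction with a trained classifier and reports no path followed from it at a DFT level; bond orders and charges are ours, at B3LYP-D3(BJ)/def2-SVP on the data set's geometries.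

The solution begins with the drawn structures. In the reactant `C[C:3](C)=[CH:4]/[N:8]=[C:7](/N)[CH3:6]` the methyl carbon C6 is bonded to C7, which also carries the amino group and is doubly bonded to N8. N8 is singly bonded to C4, and C4 is doubly bonded to C3, which bears two methyl groups. In the product `C[C:3](C)(/[CH:4]=[N:8]\[C-:7]=[NH2+])[CH3:6]` C3 carries three methyl groups. The bond C6-C3 forms. The bond C6-C7 breaks. C3-C4 and C7-N8 drop to single bonds, and C4-N8 and the bond from C7 to the amino nitrogen rise to double bonds. C7 is drawn in the product with a formal negative charge beside a positively charged nitrogen that keeps both hydrogens. The reacting atoms C6, C7, N8, C4 and C3 make a ring of five at the saddle point.

What would one expect from these structures alone? The forecaster reasoned that a saturated methyl group has no lone pair and no pi system to bridge with, so that both partial bonds should be stretched at the saddle point. The forecaster judged the product to be carbene-like and expected it to lie high above the reactant. The forecaster inferred that the saddle point should therefore look like the product, with the forming bond expected to be the shorter of the two partial bonds. The forecaster argued that a bare migrating alkyl group and such a product should place the barrier above those of ordinary sigmatropic shifts.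

The geometry of the migrating methyl group comes next. For the forming bond, the blind forecast of 2.05 Å for C6-C3 at the transition state came out 0.15 Å too short, which counts as a hit. For the breaking bond, the forecast of 2.25 Å for C6-C7 came out 0.03 Å too short, which counts as a hit. Set side by side, C6-C7 at the transition state, 2.28 Å, is longer than C6-C3, 2.20 Å.

How far have the bonds changed? A definition is needed here: by bond order is meant the Wiberg bond order in the IAO basis, by charge the IAO charge, at B3LYP-D3(BJ)/def2-SVP on the data set's geometries. The calculation gives a bond order of 0.46 for C6-C3 at the transition state and a bond order of 0.39 for C6-C7. Along the chain it gives a bond order of 1.34 for C3-C4 and a bond order of 1.41 for C4-N8. As shares of the whole change, C6-C3 has made 46% of its change in bond order, and C6-C7 has made 61% of its change in bond order. On the position of the saddle point, the two forming and breaking bonds have made 54% of their change in bond order on average, and this is a central transition state. The changes in the four bonds measured above give a synchronicity of 0.86 at the transition state. On the methyl carbon itself the calculation finds -0.46 e on C6 at the transition state, flanked by 0.11 e on C7 and 0.04 e on C3.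

The energies remain. For the two sides the calculation gives a reaction energy of 29.8 kcal/mol in electronic energy at B3LYP-D3/TZVP in the gas phase (between the molecules of the two sides, each as the data set optimised it on its own). For the climb it gives an 83.7 kcal/mol barrier in electronic energy at B3LYP-D3/TZVP in the gas phase (above the reactant as the data set optimised it on its own). On that height, the blind forecast of 75.0 kcal/mol for the barrier in electronic energy at B3LYP-D3/TZVP in the gas phase (above the reactant as the data set optimised it on its own) came out 8.7 kcal/mol too low. The way back has a reverse barrier of 53.9 kcal/mol in electronic energy at B3LYP-D3/TZVP in the gas phase (above the product as the data set optimised it on its own).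

In short: a barrier of 83.7 kcal/mol in electronic energy at B3LYP-D3/TZVP in the gas phase (above the reactant as the data set optimised it on its own); a central transition state.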